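Which bonds have to be made and broken in `COC[C:5]#[N+:3][N-:4][C:9](C)=[O:8]>>COC[c:5]1[n:3][n:4][c:9](C)[o:8]1`, and what stands at the reacting atoms? The step drawn here, read from left to right, is a ring closure of an N-acyl nitrile imine to a 1,3,4-oxadiazole. One bond has to be made, C5-O8, between the terminal carbon of the nitrile imine and the carbonyl oxygen, and no bond is drawn as lost outright. C9-O8 drops to a single bond. N4-C9 rises to a double bond. C5-N3 is drawn triple on the reactant side and double on the product side. The reactant is an open chain in which N3 carries a formal positive charge and N4 a formal negative charge. C5 bears a methoxymethyl group, attached through its methylene carbon. C9, the carbonyl carbon, bears a methyl group. The product is drawn with no formal charges, and it is a five-membered ring of two carbons, two nitrogens and one oxygen. Each side of the step holds one molecule. Geometries, harmonic frequencies and energies are all computed at B3LYP-D3(BJ)/def2-SVP in the gas phase; in this class one molecule becomes another; each reaction energy is the difference between the reactant and the product, each at its lowest located minimum: what the product side has, less what the reactant side has; each species counts as an ideal gas at 1 atm, 298.15 K. A correction of +2.8 kcal/mol leads from this step's reaction energy of -31.6 kcal/mol in electronic energy to -28.8 kcal/mol in free energy. +1.9 kcal/mol is the entropy term by itself: with the count of molecules unchanged, translation carries over and rotation nearly so; beside the entropy term stands +0.9 kcal/mol of zero-point energy and thermal enthalpy. For the 14,077 computed steps of whatever class in which one molecule becomes another, the largest with 26 non-hydrogen atoms, around a median of 0.0 kcal/mol, four in five of the corrections lie from -1.7 kcal/mol to +2.8 kcal/mol; for any such step of a class not counted here the electronic reaction energy stands as the estimate; margin 2.8 kcal/mol. Set apart as this class, 134 counted steps show a median correction of +3.7 kcal/mol, with +3.3 kcal/mol to +4.4 kcal/mol for four in five; this step lies under that range. To estimate the reaction energy in free energy of a further step of this class, add 3.7 kcal/mol to its electronic reaction energy and allow 0.7 kcal/mol (how far that range reaches from its median); both margins are on the correction between the two kinds of energy, neither on the level's own error. Worked on this step, the rule by the count of molecules keeps -31.6 kcal/mol; computed: -28.8 kcal/mol; 2.8 kcal/mol apart, inside the count's margin of 2.8 kcal/mol. By the class's median, -31.6 kcal/mol plus 3.7 kcal/mol, the estimate for this step is -27.9 kcal/mol: a gap of 0.9 kcal/mol to the computed -28.8 kcal/mol, outside the class's margin of 0.7 kcal/mol; of the two the class's rule lands nearer. On the same geometries the more reliable ωB97M-V/def2-TZVP gives this step an electronic reaction energy of -41.4 kcal/mol.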